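`C[N+:7](=[CH2:8])[N-:1]C(=O)C(F)(F)F.NC(=O)[CH:9]=[CH2:3]`

Look at the two molecules as drawn. One has N7 carrying a methyl group and a double bond to the methylene carbon C8. Next to N7 stands N1, with the negative charge and a carbonyl group that bears a trifluoromethyl group. The other has C9 carrying the carbamoyl group and a double bond to the terminal methylene carbon C3. You write the step like this: `C[N+:7](=[CH2:8])[N-:1]C(=O)C(F)(F)F.NC(=O)[CH:9]=[CH2:3]>>C[N:7]1[CH2:8][C@@H:9](C(N)=O)[CH2:3][N:1]1C(=O)C(F)(F)F`. As drawn, from left to right, this step is a 1,3-dipolar cycloaddition of an azomethine imine to an alkene. What has to change? Two bonds form, C8-C9 and N1-C3. C8-N7 drops to a single bond, and so does C9-C3. Read around the product and you count a five-membered ring. The transition state in this calculation is exo, with the carbonyl of the carbamoyl group s-trans to the reacting C9-C3 double bond.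

Now three questions for you. How high is the barrier of this step? From which starting point do you count it? Does the number move when you change the level of theory or the medium?

Every number needs its convention. Unless something else is named, barriers are counted from the separated molecules and given in electronic energy, in the gas phase, at ωB97M-V/def2-TZVP//B3LYP-D3(BJ)/def2-SVP. So how high? The calculation gives this step a barrier that comes to 8.1 kcal/mol above the separated molecules, in electronic energy at ωB97M-V/def2-TZVP//B3LYP-D3(BJ)/def2-SVP in the gas phase.

Where does that count start? At the separated molecules. The partners also form a complex, the minimum at the reactant end of the path. Count from that complex and the same saddle point has a barrier that comes to 12.8 kcal/mol above the complex of the two partners, in electronic energy at ωB97M-V/def2-TZVP//B3LYP-D3(BJ)/def2-SVP in the gas phase. How far apart do the two zeros lie? Counted from the complex of the two partners the barrier in electronic energy at B3LYP-D3(BJ)/def2-SVP in the gas phase is 8.5 kcal/mol higher than counted from the separated molecules. The depth of the complex is no sharp number here: in a double-zeta basis close partners borrow each other's basis functions, and that lowers both the complex and the transition state by a few kcal/mol against the separated molecules.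

Now keep the structures and change the level of theory. What do you get? One set of structures, the saddle point and the minima on both sides as optimised at B3LYP-D3(BJ)/def2-SVP, gives a barrier in electronic energy above the separated molecules in the gas phase of 2.1 kcal/mol at B3LYP-D3(BJ)/def2-SVP, 8.4 kcal/mol at M06-2X/def2-TZVP, 7.3 kcal/mol at ωB97X-D/6-311+G(d,p) and 8.1 kcal/mol at ωB97M-V/def2-TZVP. Take each shift against the level of the geometry. In electronic energy in the gas phase, the change from B3LYP-D3(BJ)/def2-SVP to M06-2X/def2-TZVP//B3LYP-D3(BJ)/def2-SVP raises the barrier, counted from the separated molecules, by 6.3 kcal/mol. Likewise, in electronic energy in the gas phase, the change from B3LYP-D3(BJ)/def2-SVP to ωB97X-D/6-311+G(d,p)//B3LYP-D3(BJ)/def2-SVP raises the barrier, counted from the separated molecules, by 5.2 kcal/mol.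

And the medium? You have two solvents here, with two continuum models each. Going from the gas phase to a conductor-like polarizable continuum model of acetonitrile at B3LYP-D3(BJ)/def2-SVP, in electronic energy, raises the barrier, counted from the separated molecules, by 4.2 kcal/mol. With the other model, going from the gas phase to the SMD (solvation model based on density) continuum model of acetonitrile at B3LYP-D3(BJ)/def2-SVP, in electronic energy, raises the barrier, counted from the separated molecules, by 3.1 kcal/mol. Now the second solvent. Going from the gas phase to a conductor-like polarizable continuum model of toluene at B3LYP-D3(BJ)/def2-SVP, in electronic energy, raises the barrier, counted from the separated molecules, by 2.2 kcal/mol. With the other model, going from the gas phase to the SMD (solvation model based on density) continuum model of toluene at B3LYP-D3(BJ)/def2-SVP, in electronic energy, raises the barrier, counted from the separated molecules, by 1.2 kcal/mol.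

Where does the step lead? The step has a reaction energy that comes to -36.3 kcal/mol between the minima at the two ends of the path, in electronic energy at ωB97M-V/def2-TZVP//B3LYP-D3(BJ)/def2-SVP in the gas phase. It shows a reaction energy that comes to -32.0 kcal/mol between the minima at the two ends of the path, in electronic energy at B3LYP-D3(BJ)/def2-SVP in the gas phase.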